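I put the drawing down and look at it: `C[C@H:4]1[CH:5]=[C:1](C2OCCO2)[CH2:9][S:3]1(=O)=O>>C/[CH:4]=[CH:5]/[C:1](C1OCCO1)=[CH2:9].O=[S:3]=O`.

The forecaster's first thought was that sulfur should leave with its two oxygens as a good leaving fragment. As drawn, from left to right, this step is a cheletropic loss of sulfur dioxide from a 3-sulfolene to a diene. Now I read the drawing for myself. The drawn ring has five members. S3 carries two oxygens and sits between C4 and C9. C4 carries a methyl group. C9 is a methylene carbon. C1 carries the cyclic acetal. C4-S3 and C9-S3 break. C4-C5 rises to a double bond. C1-C9 rises to a double bond. C5-C1 drops to a single bond. That is my bookkeeping, and I commit to it.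

Back to the forecaster's reasoning. The forecaster reasoned that the methyl group should help C4 as its bond to sulfur stretched. It reasoned that C4-S3 would be well on the way to cleavage at the saddle point. The forecaster expected C9-S3 to stretch less, its carbon being unsubstituted. It guessed a length for each of the two bonds on those grounds. The forecaster reasoned that bond breaking should be substantial at the saddle point, while the diene would not yet be conjugated. It concluded that the transition state should sit centrally. The forecaster expected the methyl group to lower the barrier. It reasoned from the good leaving fragment to a figure for the barrier.

I turn to the calculation and take one question at a time. How many stages are there? The path has a single stage.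

I start with the bond to the methyl-bearing carbon. The optimised reactant has C4-S3 measuring 1.86 Å at the reactant end of the path. The saddle point shows C4-S3 measuring 2.44 Å at the transition state. The forecast of 2.45 Å for C4-S3 is 0.01 Å longer than the calculated value and counts as a hit.

Now the bond to the methylene carbon. The reactant has C9-S3 measuring 1.84 Å at the reactant end of the path. The saddle point has C9-S3 measuring 2.18 Å at the transition state. The forecast of 2.25 Å for C9-S3 is 0.07 Å longer than the calculated value and counts as a hit.

Lengths alone leave me short, so I want bond orders as well. Charges are IAO charges and bond orders are Wiberg bond orders in the IAO basis, at B3LYP-D3(BJ)/def2-SVP. The two breaking bonds appear as C4-S3 with a bond order of 0.28 at the transition state and C9-S3 with a bond order of 0.43. Along the carbon chain I read C4-C5 with a bond order of 1.39, C1-C9 with a bond order of 1.31 and C5-C1 with a bond order of 1.47.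

How far have the breaking bonds come? C4-S3 has made 61% of its change in bond order, and C9-S3 has made 46% of its change in bond order. On average the two breaking bonds stand at 53% of their change in bond order. On the look of the saddle point, the blind forecast that the transition state would be central holds: the transition state is central.

Where does the charge go? Sulfur starts with a charge of 1.90 e on S3 at the reactant end of the path, and the saddle point brings a charge of 1.51 e on S3 at the transition state. The methyl-bearing carbon starts with a charge of -0.27 e on C4 at the reactant end of the path, and the saddle point brings a charge of -0.12 e on C4 at the transition state.

Energies remain, and I fix the convention before I touch one: what follows is free energy (low modes after Grimme, 1 atm) at ωB97M-V/def2-TZVP on geometries from B3LYP-D3(BJ)/def2-SVP in the gas phase wherever nothing else is named, with each barrier counted from the reactant at its lowest located minimum. Between the two sides of the drawing the calculation has a 1.4 kcal/mol reaction energy in free energy (low modes after Grimme, 1 atm) between the separate, relaxed molecules of the two sides at ωB97M-V/def2-TZVP//B3LYP-D3(BJ)/def2-SVP in the gas phase.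

I go to the climb itself, and the barrier in free energy (low modes after Grimme, 1 atm) above the reactant at its lowest located minimum in the gas phase, always with the saddle point and the minima on both sides as optimised at B3LYP-D3(BJ)/def2-SVP, comes to 14.4 kcal/mol at B3LYP-D3(BJ)/def2-SVP, 22.7 kcal/mol at M06-2X/6-311+G(d,p), 21.9 kcal/mol at PBE0-D3(BJ)/def2-SVP, 26.8 kcal/mol at PBE0-D3(BJ)/def2-TZVP and 28.6 kcal/mol at ωB97M-V/def2-TZVP. The blind forecast of 31.0 kcal/mol for the barrier in free energy (low modes after Grimme, 1 atm) above the reactant at its lowest located minimum at ωB97M-V/def2-TZVP//B3LYP-D3(BJ)/def2-SVP in the gas phase lies 2.4 kcal/mol over the calculated value.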